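`[CH3:1][OH:7].CC(C)[CH:9]=[O:2]>>[CH2:1]=[O:7].CC(C)[CH2:9][OH:2]`

`[CH3:1][OH:7].C1CC1[CH:9]=[O:2]>>[CH2:1]=[O:7].C1CC1[CH2:9][OH:2]`

The two reactions drawn here belong to one class: read from left to right, each is an uncatalysed transfer of two hydrogens from an alcohol to a carbonyl group.

The single change between the two structures is the group on C9: an isopropyl group in the isopropyl member, and a cyclopropyl group, a three-membered carbon ring, in the cyclopropyl member. C9 is the carbonyl carbon of the aldehyde, which is isobutyraldehyde in the isopropyl member and cyclopropanecarbaldehyde in the cyclopropyl member. C9 gains a bond in the reaction, and the changed group stands directly on this reacting atom. The partner in both members is methanol, in which C1 carries H1 and O7 carries H7. Two bonds form, H1-C9 and H7-O2, and two break, H1-C1 and O7-H7. C1-O7 rises to a double bond, and C9-O2 drops to a single bond. The products are formaldehyde, common to both members, and an alcohol: isobutanol from the isopropyl member, cyclopropylmethanol from the cyclopropyl member.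

Each structure is the one optimised in the gas phase, and the solvent model is laid on it by a single point; both members' barriers are counted from the separated molecules; at 1.0 kcal/mol or less a gap counts as too close to call; all barriers here are electronic energies from one level, B3LYP-D3(BJ)/def2-SVP. The barriers in the gas phase are 22.3 kcal/mol for the isopropyl member and 25.2 kcal/mol for the cyclopropyl member; the isopropyl member's is the lower by 2.9 kcal/mol. In a conductor-like polarizable continuum model of toluene the calculation gives 23.5 kcal/mol for the isopropyl member and 26.1 kcal/mol for the cyclopropyl member; between the two lies a gap of 2.6 kcal/mol, the isopropyl member being the lower. The change from the gas phase to the conductor-like model of toluene moves the isopropyl member's barrier by +1.2 kcal/mol and the cyclopropyl member's by +0.9 kcal/mol; taken as the cyclopropyl member's barrier less the isopropyl member's, the gap is +2.9 kcal/mol in the gas phase and +2.6 kcal/mol in the conductor-like model of toluene, a move of 0.3 kcal/mol. With 250 pairs of 226 reactions of this class counted, a gap moves by 0.2 kcal/mol in the median where a barrier moves by 1.4 kcal/mol (sizes alone), and by 0.5 kcal/mol or less in eight pairs of ten; 136 of the pairs have a gap that is called in the gas phase: in the conductor-like model of toluene the order is kept in 121 of these, turned round in none and too close to call in 15; this pair is among those counted. Should a further pair of this class come up, the gap in the conductor-like model of toluene is estimated as the gap in the gas phase, plus or minus 0.5 kcal/mol in eight cases of ten; a single barrier is another matter: its median move, 1.4 kcal/mol, is at least twice the gap's, 0.2 kcal/mol; these numbers are on the change of medium alone, not on how true the continuum model is. With 0.3 kcal/mol, the move of this pair's gap lies within the 0.5 kcal/mol that eight of ten keep; the pair's order holds: the isopropyl member has the lower barrier in the gas phase and in the conductor-like model of toluene.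

How often such an estimate holds was counted on some computed cases of the class; for further cases it may hold less often.

B3LYP-D3(BJ)/def2-SVP puts the gas-phase barriers too low: on the same geometries ωB97M-V/def2-TZVP gives 30.5 kcal/mol for the isopropyl member and 33.4 kcal/mol for the cyclopropyl member.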